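What happens, bond by bond and in energy, in the step `N#CC[C:3](CC#N)=[S+:4][O-:1].C[C:8]#[C:7]CC#N>>C[C:8]1=[C:7](CC#N)[O:1][S:4][C:3]1(CC#N)CC#N`?

Two bonds have to form, C3-C8 and O1-C7. C3-S4 drops to a single bond, and the triple bond C8-C7 becomes a double bond. S4-O1 is drawn as a single bond on both sides. As drawn, from left to right, this step is a 1,3-dipolar cycloaddition of a sulfine (a thiocarbonyl oxide) to an alkyne. Partner A is `N#CC[C:3](CC#N)=[S+:4][O-:1]`, which bears O1, C3 and S4, and partner B is `C[C:8]#[C:7]CC#N`, which bears C7 and C8. In partner A, C3 carries two cyanomethyl groups beside its double bond to S4; S4 bears the formal positive charge and O1 the formal negative one. In partner B, C8 carries a methyl group and C7 a cyanomethyl group. The drawn product links C3 to C8 and O1 to C7, so a ring of five atoms closes through O1, S4, C3, C8 and C7.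

The drawing alone leaves several questions open. Do the changes run in one stage or in several? How far have the new bonds come at the transition state? Which partner gives electrons, and how high is the barrier?

On the first question, along the path the bonds change in one stage. How long are the new bonds at the saddle point? The optimised structure has 2.29 Å for C3-C8 and 2.16 Å for O1-C7 at the transition state. They end at a C3-C8 distance of 1.52 Å at the product end of the path and an O1-C7 distance of 1.36 Å.

To describe the progress of the bonds, note that the charges are IAO charges and the bond orders are of Wiberg's kind, in the IAO basis, at B3LYP-D3(BJ)/def2-SVP. How far has each new bond come? The bond order of C3-C8 at the transition state, 0.32, and that of O1-C7, 0.28, are about the same. C3-C8 has covered 33% of the way to its product bond order at the transition state, and O1-C7 has covered 26% of the way to its product bond order. The two forming bonds have made 29% of their change in bond order on average, and the transition state is early. What of the bonds already present in the partners? The transition state has a C3-S4 bond order of 1.30 at the transition state, a C8-C7 bond order of 2.41 and an S4-O1 bond order of 1.15.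

Which partner gives electrons? Partner B has given up 0.08 e of charge at the transition state, and partner A has taken up 0.08 e of charge at the transition state.

Energies come next. Unless something else is named, an energy here is a free energy (low modes after Grimme, 1 M) at ωB97M-V/def2-TZVP on geometries from B3LYP-D3(BJ)/def2-SVP in the gas phase and a barrier is counted from the separated molecules. What does it cost to bend each partner into shape? The electronic distortion energy of partner B at B3LYP-D3(BJ)/def2-SVP in the gas phase, 12.6 kcal/mol, is smaller than that of partner A, 16.0 kcal/mol. Against this cost stands an electronic interaction energy of -17.3 kcal/mol between the two distorted partners at the transition state at B3LYP-D3(BJ)/def2-SVP in the gas phase.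

How high is the barrier? The calculation gives a barrier that comes to 35.5 kcal/mol above the separated molecules, in free energy (low modes after Grimme, 1 M) at ωB97M-V/def2-TZVP//B3LYP-D3(BJ)/def2-SVP in the gas phase. Where does the step end? The computed end point is a reaction energy that comes to -35.9 kcal/mol between the separate, relaxed molecules of the two sides, in free energy (low modes after Grimme, 1 M) at ωB97M-V/def2-TZVP//B3LYP-D3(BJ)/def2-SVP in the gas phase.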